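`O=[C:8]=[CH:3]Br.C1CC1[CH:2]=[O:7]>>O=[C:8]1[C@@H:3](Br)[C@H:2](C2CC2)[O:7]1`

`O=[C:8]=[CH:3]Br.C[CH:2]=[O:7]>>C[C@@H:2]1[C@@H:3](Br)[C:8](=O)[O:7]1`

The two reactions drawn here belong to one class: read from left to right, each is a [2+2] cycloaddition of a ketene with a carbonyl compound to a beta-lactone.

Both the cyclopropyl member and the methyl member start from the same ketene, bromoketene, `O=[C:8]=[CH:3]Br`. Its C3 carries the bromine and one hydrogen and is double-bonded to C8, the central carbon, which also bears a double-bonded oxygen. The partner in each reaction is an aldehyde, whose carbon C2 is double-bonded to the oxygen O7: cyclopropanecarbaldehyde, `[O:7]=[CH:2]C1CC1`, in the cyclopropyl member and acetaldehyde, `C[CH:2]=[O:7]`, in the methyl member. Two bonds form in each reaction, C3-C2 and C8-O7. The C3-C8 bond drops to a single bond, and the C2-O7 bond does as well. The one group that is changed stands directly on C2, an atom that gains a bond. Each product is a four-membered lactone ring. That ring carries the bromine on C3, a carbonyl oxygen on C8, and the cyclopropyl or methyl group on C2.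

Which barrier is the lower is said only for gaps over 1.0 kcal/mol; a barrier means, for both members, the height above the separated molecules; both levels are asked on one set of geometries, optimised at B3LYP-D3(BJ)/def2-SVP; every barrier below is an electronic energy in the gas phase. The barriers at M06-2X/def2-TZVP are 18.0 kcal/mol for the cyclopropyl member and 19.1 kcal/mol for the methyl member: the two lie 1.1 kcal/mol apart, and the cyclopropyl member has the lower barrier. At ωB97M-V/def2-TZVP the barrier is 17.4 kcal/mol for the cyclopropyl member and 18.3 kcal/mol for the methyl member, a gap of 0.9 kcal/mol: too close to call. The barriers move by -0.6 kcal/mol for the cyclopropyl member and by -0.8 kcal/mol for the methyl member between M06-2X/def2-TZVP and ωB97M-V/def2-TZVP; the methyl member's barrier less the cyclopropyl member's makes a gap of +1.1 kcal/mol before the change and of +0.9 kcal/mol after, a move of 0.2 kcal/mol. Taking the counted pairs of the class together, 461 pairs of 357 reactions, 1.0 kcal/mol is the median size of a barrier's move and 0.2 kcal/mol that of a gap's; eight of ten gaps move by 0.6 kcal/mol or less; the order that is called at M06-2X/def2-TZVP, in 335 pairs, stands at ωB97M-V/def2-TZVP in 322, is turned round in none and is too close to call in 13; this pair is among those counted. For a further pair of this class, take the gap at M06-2X/def2-TZVP as the estimate of the gap at ωB97M-V/def2-TZVP, usually to within 0.6 kcal/mol; the barriers themselves move at least twice as far: 1.0 kcal/mol in the median against 0.2 kcal/mol; these numbers leave aside how near either level comes to the truth. The gap of this pair moves by 0.2 kcal/mol, which lies within the 0.6 kcal/mol of eight in ten; the order of the two is called at M06-2X/def2-TZVP and too close to call at ωB97M-V/def2-TZVP.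

How often such an estimate holds was counted on some computed cases of the class; for further cases it may hold less often.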